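`CC/[N:7]=[C:4](\C)[N:5](C(C)C)[C:6](C)=O>>CC[N:7](/[C:4](C)=[N:5]/C(C)C)[C:6](C)=O`

`CC/[N:7]=[C:4](\C)[N:5](c1ccco1)[C:6](C)=O>>CC[N:7](/[C:4](C)=[N:5]/c1ccco1)[C:6](C)=O`

As drawn, from left to right, either reaction is a 1,3-shift of an acyl group between the two nitrogens of an amidine.

The two structures differ at a single position: N5 bears an isopropyl group in the isopropyl member and a 2-furyl group in the 2-furyl member. The 2-furyl group is a five-membered ring with one oxygen atom. Everything else in the two reactants is the same. Each is an amidine whose central carbon, C4, carries a methyl group and is joined to N7 by a double bond and to N5 by a single bond. N7 carries an ethyl group. N5 carries, besides the varied group, the acetyl group, which is attached through its carbonyl carbon C6. In both reactions the C6-N7 bond forms and the C6-N5 bond breaks. In the same step, N5-C4 rises to a double bond and C4-N7 drops to a single bond. The varied group sits directly on N5, an atom at which a bond breaks, and it stays on N5 in the product. Each product is again an amidine: N7 now carries the ethyl and acetyl groups, C4 retains its methyl group, and N5 is doubly bonded to C4 and carries the isopropyl or 2-furyl group.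

Two barriers that lie 1.0 kcal/mol or less apart count as too close to call; either member's barrier starts from the reactant at its lowest located minimum; one set of geometries, from B3LYP-D3(BJ)/def2-SVP, serves both kinds of energy, and the harmonic frequencies come from there too; the level and the medium stay the same throughout: B3LYP-D3(BJ)/def2-SVP, in the gas phase; for the free energies every molecule counts as an ideal gas at 1 atm and 298.15 K.

In electronic energy the calculation gives 27.0 kcal/mol for the isopropyl member and 24.4 kcal/mol for the 2-furyl member: the 2-furyl member has the lower one, by 2.6 kcal/mol.

In free energy one finds a barrier of 25.4 kcal/mol for the isopropyl member and of 23.1 kcal/mol for the 2-furyl member; the gap is 2.3 kcal/mol, and the lower barrier is the 2-furyl member's.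

Going from electronic energy to free energy, the barrier of the isopropyl member moves by -1.6 kcal/mol, that of the 2-furyl member by -1.3 kcal/mol: the gap (the 2-furyl member's barrier less the isopropyl member's) goes from -2.6 kcal/mol to -2.3 kcal/mol and so moves by 0.3 kcal/mol.

For the 71 pairs counted in this class, which 64 reactions make up, 1.5 kcal/mol is the median size of a barrier's move and 0.6 kcal/mol that of a gap's; eight of ten gaps move by 0.9 kcal/mol or less; 50 of the pairs have a gap that is called in electronic energy: in free energy the order is kept in 47 of these, turned round in none and too close to call in 3; the count holds this pair too.

If a further pair of this class is in question, carry the gap over from electronic energy to free energy unchanged and allow 0.9 kcal/mol, which covers eight cases of ten; against a gap's 0.6 kcal/mol, a barrier's own median move is 1.5 kcal/mol: twice as much or more; how true the harmonic treatment is lies outside these numbers.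

This pair's own move of the gap, 0.3 kcal/mol, lies within the 0.9 kcal/mol of eight in ten; and the order stands: the lower barrier is the 2-furyl member's in electronic energy and in free energy.

How often such an estimate holds was counted on some computed cases of the class; for further cases it may hold less often.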